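`C[C:6](C)([S@+:8]([CH2-:3])[C:4](F)(F)F)[CH3:9]`

Which groups sit on the reacting atoms? S8 is a sulfonium centre with a formal positive charge, and it carries three carbons. C3 is a methylene end with a formal negative charge. C4 is the carbon of a trifluoromethyl group, with three fluorines. C6 is the attachment carbon of a tert-butyl group: it holds two methyl groups and the methyl carbon C9, and H9 is one of the three hydrogens on C9.

What is drawn? The step as drawn is `C[C:6](C)([S@+:8]([CH2-:3])[C:4](F)(F)F)[CH3:9]>>F[C:4](F)(F)[S:8][CH3:3].C[C:6](C)=[CH2:9]`. As drawn, from left to right, this step is an alpha',beta elimination of a free sulfonium ylide over five centres, the ylide carbon taking the beta hydrogen, giving an alkene and a sulfide.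

Which molecules stand on the two sides? The left side has one molecule, the ylide `[CH2-:3][S@@+:8]([C:6](C)(C)[CH3:9])[C:4](F)(F)F`. The right side has two: the sulfide `[CH3:3][S:8][C:4](F)(F)F`, in which S8 is bonded to C3 and C4 and C3 is a methyl carbon, and the alkene `[CH2:9]=[C:6](C)C`, in which C9 is a methylene end. Neither product carries a formal charge.

Which bonds are new and which are gone? H9 passes from C9 to C3. H9-C3 is a new bond, and H9-C9 breaks. C6-S8 breaks as well, and C9-C6 rises to a double bond.

The energies are electronic, in the gas phase; by reaction energy is meant the difference between the separate, relaxed molecules of the two sides; both levels are run on one set of geometries, from B3LYP-D3(BJ)/def2-SVP. At B3LYP-D3(BJ)/def2-SVP this step's reaction energy is -33.8 kcal/mol; at B3LYP-D3(BJ)/def2-TZVP it is -33.4 kcal/mol: the reaction energy shifts by +0.4 kcal/mol. For this class (62 counted steps), the shift has its median at +1.6 kcal/mol; +0.6 kcal/mol to +2.6 kcal/mol holds eight of ten; among those counted, this step lies under that span. For a further step of this class, the reaction energy at B3LYP-D3(BJ)/def2-TZVP is estimated as the one at B3LYP-D3(BJ)/def2-SVP plus 1.6 kcal/mol, usually to within 1.0 kcal/mol, that span's farthest reach from its median; such a margin covers the move from one level to the other and says nothing of the error left at the second; a margin of more than half the median (1.0 kcal/mol on 1.6 kcal/mol) leaves the sign of the shift settled in eight cases of ten and its size open between +0.6 kcal/mol and +2.6 kcal/mol: what carries over is which way, not how far. For this step the rule yields -33.8 kcal/mol plus 1.6 kcal/mol, that is -32.2 kcal/mol; at B3LYP-D3(BJ)/def2-TZVP the calculation gives -33.4 kcal/mol, a gap of 1.2 kcal/mol, outside the margin; taken over unchanged, the value at B3LYP-D3(BJ)/def2-SVP would lie 0.4 kcal/mol from the one at B3LYP-D3(BJ)/def2-TZVP: closer than the rule's estimate.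

How often such an estimate holds was counted on some computed cases of the class; for further cases it may hold less often.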